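The bonds to be made in `COC(=O)[CH:5]=[N+:2]=[N-:4].[CH2:9]=[S:1]>>COC(=O)[C@@H:5]1[N:2]=[N:4][CH2:9][S:1]1` are C5-S1 and N4-C9; none is broken outright, but C5-N2 drops to a single bond, and S1-C9 drops to a single bond. As drawn, from left to right, this step is a 1,3-dipolar cycloaddition of a diazo compound to a thiocarbonyl group. On the left stands methyl diazoacetate, `COC(=O)[CH:5]=[N+:2]=[N-:4]`, with a chain of C5, N2 and N4 that has a formal positive charge on N2 and a formal negative charge on N4. C5 carries one hydrogen and the methyl ester group, joined through its carbonyl carbon. The second molecule is thioformaldehyde, `[CH2:9]=[S:1]`, in which C9 is a methylene end doubly bonded to S1. On the right stands one molecule with no formal charges, `COC(=O)[C@@H:5]1[N:2]=[N:4][CH2:9][S:1]1`, a ring of five atoms running C5, N2, N4, C9, S1 and back to C5, with a double bond between N2 and N4. C5 is now a stereocentre bearing S1, N2, the hydrogen and the ester group.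

Both levels are run on one set of geometries, from B3LYP-D3(BJ)/def2-SVP; each reaction energy is taken between the separate, relaxed molecules of the two sides; all energies are electronic energies in the gas phase. The reaction energy of this step is -28.0 kcal/mol at B3LYP-D3(BJ)/def2-SVP, -32.9 kcal/mol at ωB97M-V/def2-TZVP: the reaction energy shifts by -4.9 kcal/mol. Over 71 counted steps of this class, the same change of level shifts the reaction energy by -5.2 kcal/mol in the median, by -6.2 kcal/mol to -4.2 kcal/mol in eight of ten; among those counted, this step lies inside that span. On a further step of the class, the estimate of the reaction energy at ωB97M-V/def2-TZVP is the value at B3LYP-D3(BJ)/def2-SVP less 5.2 kcal/mol, usually to within 1.0 kcal/mol, that span's farthest reach from its median; the margin is on the shift between the two levels alone, not on how accurate either level is. Worked on this step, -28.0 kcal/mol less 5.2 kcal/mol makes -33.2 kcal/mol; at ωB97M-V/def2-TZVP the calculation gives -32.9 kcal/mol; the two values lie 0.3 kcal/mol apart, inside the margin.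

How often such an estimate holds was counted on some computed cases of the class; for further cases it may hold less often.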